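Which bonds change in the step `C[SiH:1](C)[CH2:5][C:8](c1cc(F)cc(F)c1)=[O:3]>>C[SiH:1](C)[O:3][C:8](c1cc(F)cc(F)c1)=[CH2:5]`, and how does its barrier stand in two kinds of calculation beside the other steps of its class?

The bond to be made is Si1-O3 and the bond to be broken is Si1-C5. As drawn, from left to right, this step is a 1,3-shift of a silyl group from carbon to oxygen.

The reactant is a ketone. Its carbonyl carbon C8 carries a double bond to O3, a benzene ring and the methylene carbon C5. The benzene ring bears two fluorine atoms, each meta to the ring carbon joined to C8, and it takes part in none of the bond changes. C5 carries two hydrogens, C8 and the silicon atom Si1. Si1 is the centre of a dimethylsilyl group: beyond C5 it bears two methyl groups and one hydrogen, and these three substituents stay on Si1 on both sides of the arrow. In the reactant, three bonds separate Si1 from O3: Si1-C5, C5-C8 and C8-O3. No atom carries a formal charge on either side, and each side is one molecule with the same atoms, so reactant and product are isomers.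

Besides the silicon bonds, C5-C8 rises to a double bond and C8-O3 drops to a single bond. The product is a silyl enol ether, and what is new in it is the Si1-O3 bond and the double bond C5-C8: O3 now bears Si1 and C8, and C5 is a methylene end with its two hydrogens.

The geometries come from B3LYP-D3(BJ)/def2-SVP; the barriers, electronic energies in the gas phase, count from the reactant at its lowest located minimum. Between B3LYP-D3(BJ)/def2-SVP and ωB97M-V/def2-TZVP this step's barrier moves by -3.2 kcal/mol: from 33.1 kcal/mol to 29.9 kcal/mol. Its class, 118 steps computed alike, has a median of -3.5 kcal/mol for that change, with eight of ten from -4.1 kcal/mol to -2.7 kcal/mol: this step lies inside that span. For a next step of this class computed alike: add the class's median to the barrier at B3LYP-D3(BJ)/def2-SVP and allow for 0.8 kcal/mol: in eight of ten or more of these steps the sum lay that near the barrier at ωB97M-V/def2-TZVP. This step's own sum, 29.6 kcal/mol, misses its barrier at ωB97M-V/def2-TZVP by 0.3 kcal/mol: within the allowance; taken as it is, the barrier at B3LYP-D3(BJ)/def2-SVP misses that at ωB97M-V/def2-TZVP by 3.2 kcal/mol; this step is one of the 118 steps counted.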